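Notes to self on the pyrimidine pair, reading the drawing before any energy. The reaction as drawn, ethyl member: `CCc1cn[c:7]([O:8]/[CH:5]=[N:9]/C)nc1>>CCc1cn[c:7]([N:9](C)[CH:5]=[O:8])nc1`. C7 is a ring carbon flanked by the two ring nitrogens, and it carries O8. O8 is joined to C5, which bears one hydrogen and a double bond to N9, and N9 carries a methyl group. In the product C7 carries N9, and C5 is a formyl carbon double-bonded to O8. So C7-N9 forms, C7-O8 breaks, O8-C5 rises to a double bond and C5-N9 drops to a single bond.

The partner to compare is `C/[N:9]=[CH:5]/[O:8][c:7]1ncc(COC)cn1`. The one change sits on the ring carbon straight across from C7: ethyl in one member, methoxymethyl in the other. Both groups reach the ring through a methylene carbon. Ethyl ends there in a methyl group, and methoxymethyl goes on to an ether oxygen carrying a methyl group. The changed group stands on no reacting atom and next to none.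

The forecaster reasoned that the influence would have to travel through the ring to C7. It expected the ethyl group to raise the ring's electron density slightly and to leave C7 marginally less open to attack by N9. It expected the ether oxygen to pull on the ring by induction and to leave C7 more electron-poor. The forecaster reasoned that this should lower the barrier for the methoxymethyl member. It reasoned that the effect would fade over several bonds. It concluded that the two barriers would be effectively the same with any gap favouring methoxymethyl.

Unless something else is named, an energy here is an electronic energy at ωB97M-V/def2-TZVP on geometries from B3LYP-D3(BJ)/def2-SVP in the gas phase and a barrier is counted from the reactant at its lowest located minimum. As to the two barriers, the blind forecast that the two barriers would come out about the same does not hold: the barrier in electronic energy above the reactant at its lowest located minimum at ωB97M-V/def2-TZVP//B3LYP-D3(BJ)/def2-SVP in the gas phase for the ethyl member, 36.7 kcal/mol, is higher than that for the methoxymethyl member, 35.3 kcal/mol. The blind forecast of 0.5 kcal/mol for the gap between the two barriers in electronic energy above the reactant at its lowest located minimum at ωB97M-V/def2-TZVP//B3LYP-D3(BJ)/def2-SVP in the gas phase came out 0.9 kcal/mol too small. Swapping the methoxymethyl group for ethyl, the barrier in electronic energy above the reactant at its lowest located minimum at ωB97M-V/def2-TZVP//B3LYP-D3(BJ)/def2-SVP in the gas phase of the ethyl member lies 1.4 kcal/mol above that of the methoxymethyl member.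

The transition states come next, one bond at a time. How long is C7-N9 in each member? How long is C7-O8? How far have the two bonds come, and how evenly? By bond order is meant the Wiberg bond order in the IAO basis, at B3LYP-D3(BJ)/def2-SVP. The two members are about the same in the C7-N9 distance, the C7-O8 distance, the mean share of their change in bond order that the two forming and breaking bonds have made and the synchronicity, all at the transition state. Along the path, the transition state is central in both members.

Now the end of the step, with `CCc1cnc(N(C)C=O)nc1` for ethyl and `COCc1cnc(N(C)C=O)nc1` for methoxymethyl. The reaction energy in electronic energy between the reactant and the product, each at its lowest located minimum at ωB97M-V/def2-TZVP//B3LYP-D3(BJ)/def2-SVP in the gas phase for the methoxymethyl member, -23.9 kcal/mol, and that for the ethyl member, -23.7 kcal/mol, are about the same.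

One more pair of barriers closes these notes. The ethyl member has a barrier for the ethyl member of 35.2 kcal/mol in electronic energy above the reactant at its lowest located minimum at B3LYP-D3(BJ)/def2-SVP in the gas phase. The methoxymethyl member has a barrier for the methoxymethyl member of 34.2 kcal/mol in electronic energy above the reactant at its lowest located minimum at B3LYP-D3(BJ)/def2-SVP in the gas phase.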